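What does each side of the step `COC(=O)C[C:1]1=[CH:3][C@@H:6]2O[C@H:7]1[CH:8]=[CH:5]2>>COC(=O)C[C:1]#[CH:3].o1[cH:6][cH:5][cH:8][cH:7]1` consist of, and which bonds are gone on the product side?

C1 carries a methylene group that links it to the methyl ester group, and its double-bond partner C3 carries one hydrogen. Next to them stand C7, bonded to C1, and C6, bonded to C3; each of these two bridgehead carbons carries one hydrogen and the bridging oxygen. As drawn, from left to right, this step is a retro-Diels-Alder loss of an alkyne from a 7-oxanorbornadiene to a furan.

The reactant `COC(=O)C[C:1]1=[CH:3][C@H:6]2[CH:5]=[CH:8][C@@H:7]1O2` is a bicyclic ether: the oxygen bridges a six-membered carbocycle of C1, C3, C6, C5, C8 and C7, which holds two carbon-carbon double bonds, C1-C3 and C5-C8. The product side holds two separate molecules, the alkyne `[CH:3]#[C:1]CC(=O)OC` and the furan `[cH:8]1[cH:5][cH:6]o[cH:7]1`. Two bonds break: C6-C3 and C7-C1. No new bond joins atoms that stood apart in the reactant. In the alkyne, C1-C3 is drawn triple, C3 is the terminal carbon with its hydrogen, and C1 bears the methylene group. The furan ring consists of C6, C5, C8, C7 and the oxygen. In it, C6-C5 and C8-C7 each rise to a double bond, and C5-C8 drops to a single bond.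

Electronic energies in the gas phase are used throughout; a reaction energy is the difference between the separate, relaxed molecules of the two sides; the geometries come from B3LYP-D3(BJ)/def2-SVP and stay the same at both levels. The reaction energy of this step is 11.7 kcal/mol at M06-2X/def2-TZVP, 16.3 kcal/mol at ωB97M-V/def2-TZVP; that is a shift of +4.6 kcal/mol. Among the 242 steps counted for this class, the median shift is +4.5 kcal/mol and eight of ten fall between +3.7 kcal/mol and +5.5 kcal/mol; this step, one of those counted, lies inside that span. For a further step of this class, the estimate of the reaction energy at ωB97M-V/def2-TZVP is the value at M06-2X/def2-TZVP plus 4.5 kcal/mol, allowing 1.0 kcal/mol, as far as that span reaches from the median; the margin tells how well the one level can stand in for the other in this class, not how accurate either is. For this step the rule yields 11.7 kcal/mol plus 4.5 kcal/mol, that is 16.2 kcal/mol; at ωB97M-V/def2-TZVP the calculation gives 16.3 kcal/mol; the two values lie 0.1 kcal/mol apart, inside the margin.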